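What could the forecaster see, and what was hidden from it? It saw the reactant `[CH3:5][CH:1]([OH:6])C[C:9](=O)[N:3]=[O:2]` and the product `CN(O)C(=O)CC=O`, the bonds that change, and the question. It saw no energy, no distance and no bond order.

The drawn structures already say what has to happen. The methyl carbon C5 sits on the carbinol carbon C1, and C1-C5 breaks. C5-N3 forms at the nitroso nitrogen. The hydroxyl hydrogen H6 leaves its oxygen, so that O6-H6 breaks, and O2-H6 forms at the nitroso oxygen. C1-O6 rises to a double bond, and N3-O2 drops to a single bond. An alcohol carbon ends as an aldehyde carbon, and the nitrogen ends with a methyl group and a hydroxyl group.

How did the forecaster get from there to its guesses? The forecaster pictured one cyclic transfer in which the methyl group and the hydrogen cross at once. It reasoned that an alkyl carbon should migrate poorly, because it could not bridge two centres the way a hydrogen would. The forecaster concluded that the barrier should stand above that of ordinary hydrogen shifts of this type. It thought that the accepting nitroso group and its weak double bond would keep the barrier from going up further. For the hydrogen, the forecaster pictured H6 roughly midway between the two oxygens but somewhat closer to O6. The forecaster expected a reaction that releases energy yet needs strong activation, and it judged that the transition state should therefore be central.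

What must be known to test the picture of the hydrogen? The two distances to H6 at the saddle point, each set against a bond at rest. In the optimised reactant the hydroxyl group shows an O6-H6 distance of 0.97 Å at the reactant end of the path, and at the saddle point the same pair shows an O6-H6 distance of 1.08 Å at the transition state. On this distance, the forecast of 1.15 Å for O6-H6 was 0.07 Å too long, which counts as a hit. The other oxygen is the next thing to ask about. The saddle point has an O2-H6 distance of 1.36 Å, whereas the finished bond has an O2-H6 distance of 0.98 Å at the product end of the path. The blind forecast of 1.25 Å for O2-H6 at the transition state was 0.11 Å too short, which counts as a hit.

Where is the methyl group meanwhile? The computed geometry places it with a C1-C5 distance of 2.36 Å and a C5-N3 distance of 2.23 Å.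

Distances alone do not tell how much of each bond is there. A definition is needed: by bond order is meant the Wiberg bond order in the IAO basis, by charge the IAO charge, at B3LYP-D3(BJ)/def2-SVP. With that in hand, C1-C5 has made 67% of its change in bond order at the transition state, and C5-N3 has made 37% of its change in bond order. For the hydrogen, O6-H6 has made 36% of its change in bond order, and O2-H6 has made 34% of its change in bond order. Over all of them, on average the four forming and breaking bonds stand at 43% of their change in bond order. As to where the saddle point lies along the path, the blind forecast that the transition state would be central holds: the saddle point is central.

How high is the climb? A convention has to be fixed beforehand: what follows is electronic energy at ωB97M-V/def2-TZVP on geometries from B3LYP-D3(BJ)/def2-SVP in the gas phase wherever nothing else is named, with each barrier counted from the minimum at the reactant end of the path. The reaction ends with a reaction energy in electronic energy between the minima at the two ends of the path at ωB97M-V/def2-TZVP//B3LYP-D3(BJ)/def2-SVP in the gas phase that comes to -27.9 kcal/mol. Does the height depend on the method? The geometry level itself yields a 60.2 kcal/mol barrier in electronic energy above the minimum at the reactant end of the path at B3LYP-D3(BJ)/def2-SVP in the gas phase. A second functional on the same geometries returns a 69.6 kcal/mol barrier in electronic energy above the minimum at the reactant end of the path at M06-2X/def2-TZVP//B3LYP-D3(BJ)/def2-SVP in the gas phase. The calculation finally gives a 70.0 kcal/mol barrier in electronic energy above the minimum at the reactant end of the path at ωB97M-V/def2-TZVP//B3LYP-D3(BJ)/def2-SVP in the gas phase. Against that number, the blind forecast of 52.0 kcal/mol for the barrier in electronic energy above the minimum at the reactant end of the path at ωB97M-V/def2-TZVP//B3LYP-D3(BJ)/def2-SVP in the gas phase was 18.0 kcal/mol too low.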